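`CN(C)[CH2:5][C:6]([N:2]1[CH2:1]C[C@@H](n2nc(-c3ccc(Oc4ccccc4)cc3)c3c(N)ncnc32)[CH2:3]1)=[O:4]`

The core here is a pyrazole fused to a pyrimidine, and the pyrimidine carries an amino group. A phenyl ring hangs from a pyrazole carbon and reaches a second phenyl through an ether oxygen, while a pyrazole nitrogen bonds directly to a ring carbon of a pyrrolidine. The pyrrolidine nitrogen, N2, carries the acyl arm: carbonyl carbon C6 with its oxygen O4, then C5, which bears a dimethylamino group. The whole molecule: `CN(C)[CH2:5][C:6]([N:2]1[CH2:1]C[C@@H](n2nc(-c3ccc(Oc4ccccc4)cc3)c3c(N)ncnc32)[CH2:3]1)=[O:4]`. Watch C6-N2, the link between that arm and the pyrrolidine. The motion is a turn around the carbon-nitrogen bond in a tertiary amide. C1 and C3 trade places: C1 is on the side of O4 in the form it leaves, C3 in the form it reaches. The source of both energies and geometries is OrbMol v2, a neural network potential.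

The forecaster began from the nitrogen lone pair feeding the carbonyl at C6, which gave C6-N2 partial double-bond character, and reckoned that a quarter turn would break that overlap, so the barrier was mostly lost resonance. A five-membered ring amide seemed to hold this conjugation a little better than an open dialkyl amide, as the ring nitrogen planarised easily and the ring carbons met the acyl group only lightly. With nothing around the molecule, the polar starting form gained no extra stabilisation, which pulled the estimate down. The amino group on C5 seemed to push it up a little through mild electron withdrawal, while the flexibility of that arm and a possible contact between its lone pair and C6 at the top could take a little back. At the top, the forecaster pictured N2 going pyramidal with its lone pair cut off from the carbonyl, leaving C6-N2 stretched to about an ordinary single bond between carbon and amine nitrogen. The two ends looked like rotamers differing only in which ring methylene faced O4, with the large heteroaryl group remote from the amide in both. Small dipole and side-chain contacts were left to decide, and the forecaster settled on near-degeneracy with the end a touch higher.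

The zero is the starting minimum, with gas-phase electronic energy. The turn meets a 16.2 kcal/mol barrier. One initial conformer underlies the barrier. For the barrier the guess came to 17.0 kcal/mol, 0.8 kcal/mol too high. The end lies 3.1 kcal/mol below the start. The guess of 0.2 kcal/mol for end minus start turned out 3.3 kcal/mol too high. The profile closes with 19.3 kcal/mol for the reverse step. The potential imitates ωB97M-V with def2-TZVPD.

The torsion angle O4-C6-N2-C1 passes from about 0° in the form it leaves to 59° in the transition structure and to about -165° in the form it reaches. The dihedral angle O4-C6-N2-C3 goes from about 180° in the form it leaves to -60° at the transition state and to about -20° in the form it reaches. At the transition state both groups on N2 lean toward O4, one on each face of the carbonyl plane. C6-N2 is 1.44 Å in the transition state, against 1.36 Å in the form it leaves and 1.37 Å in the form it reaches. On the axis at the saddle point the forecaster said 1.45 Å, which is 0.01 Å too long. The sum of the three bond angles at N2 is 360° in the form it leaves, about 330° in the transition structure and 353° in the form it reaches. In the form it leaves C6-O4 is 1.22 Å, at the transition state 1.20 Å, in the form it reaches 1.22 Å. C6-C5 passes from 1.53 Å through 1.51 Å in the transition state to 1.53 Å. Just one of the two ways over the top was calculated.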